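`N=[C:3](N)[NH2:5].C/[CH:7]=[CH:4]\N`

The ring in which the bonds change at the saddle point has four atoms, C3, N5, C4 and C7, in the step `N=[C:3](N)[NH2:5].C/[CH:7]=[CH:4]\N>>[H]/N=[C:3](/N)[CH:7](C)[CH:4](N)[NH2:5]`. Sorted by what happens to the bonds, this step stands with steps that start from two molecules, from a public data set, recomputed at one level, in which likewise a carbon-carbon bond forms, a carbon-nitrogen bond forms, a carbon-nitrogen bond breaks and a carbon-carbon double bond becomes a single bond. Membership goes by the changing bonds and by which of them share an atom, not by what else the molecules bear; the largest member has 10 non-hydrogen atoms. The first molecule, `N=[C:3](N)[NH2:5]`, is guanidine. Its central carbon, C3, bears three nitrogens: an imino nitrogen joined by a double bond, an amino nitrogen, and a second amino nitrogen, N5, which is the one that reacts. The second molecule, `C/[CH:7]=[CH:4]\N`, is a three-carbon enamine in which C4 and C7 share the double bond. C4 bears an amino group and one hydrogen, and C7 bears a methyl group and one hydrogen. C7-C3 forms, joining an alkene carbon to the guanidine carbon. C4-N5 forms, giving the other alkene carbon the amino nitrogen that stood on C3. C3-N5 breaks in the same step, and C4-C7 drops to a single bond. The product, `[H]/N=[C:3](/N)[CH:7](C)[CH:4](N)[NH2:5]`, is an open chain with one new carbon-carbon bond and one new carbon-nitrogen bond. C3 is now the carbon of an amidine, bearing the imino nitrogen, one amino nitrogen and C7. C7 now bears C3, and C4 now carries two amino groups, one of them N5. The two barriers are taken from the separated molecules; one level serves throughout, B3LYP-D3(BJ)/def2-SVP in the gas phase, for geometries and harmonic frequencies too; in this class two molecules meet at the saddle point. To the electronic barrier is added the change in zero-point energy, the energy that a molecule's vibrations keep even at absolute zero. This step's barrier: 49.1 kcal/mol in electronic energy, 50.5 kcal/mol with zero-point energy; the correction is +1.4 kcal/mol. In the 210 steps counted for this class the median correction is +1.1 kcal/mol, four in five from +0.3 kcal/mol to +1.9 kcal/mol; this step's correction lies inside that range. To estimate a further step of this class, add 1.1 kcal/mol to its electronic barrier and expect to be within 0.8 kcal/mol, as for at least four in five counted steps. 49.1 kcal/mol plus 1.1 kcal/mol makes 50.2 kcal/mol; computed: 50.5 kcal/mol; the gap, 0.3 kcal/mol, lies inside the margin.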